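The bonds to be made and broken are read from `C[C:4]1(C)[C:9](=O)[O:2][C@H:5]1C1OCCO1>>C[C:4](C)=[C:9]=O.C1COC([CH:5]=[O:2])O1`. C4-C5 breaks, O2-C9 breaks, C4-C9 rises to a double bond and C5-O2 rises to a double bond. All four atoms belong to the four-membered ring of the reactant `C[C:4]1(C)[C:9](=O)[O:2][C@H:5]1C1OCCO1`, in which C4 bears two methyl groups, C9 bears the carbonyl oxygen, and C5 bears a hydrogen and a five-membered ring with two oxygen atoms. On the right stand `C[C:4](C)=[C:9]=O`, with C4 doubly bonded to C9, and `[O:2]=[CH:5]C1OCCO1`, with C5 doubly bonded to O2. The step drawn here, read from left to right, is a [2+2] cycloreversion of a beta-lactone to a ketene and a carbonyl compound.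

The saddle point of this step and the minima on both sides were optimised at B3LYP-D3(BJ)/def2-SVP in the gas phase; every other level named below is a single point on those geometries. Two questions stand open for this one saddle point. What does each level give for it? And how far does each stand from the geometry's own level?

Energies are given in electronic energy at B3LYP-D3(BJ)/def2-SVP in the gas phase, unless something else is named, and a barrier is counted from the reactant at its lowest located minimum. For the saddle point itself, the calculation finds a barrier in electronic energy above the reactant at its lowest located minimum at B3LYP-D3(BJ)/def2-SVP in the gas phase that comes to 59.9 kcal/mol. The dispersion term is what separates the next level from the geometry's own. The saddle point then carries a barrier in electronic energy above the reactant at its lowest located minimum at B3LYP/def2-SVP//B3LYP-D3(BJ)/def2-SVP in the gas phase that comes to 59.9 kcal/mol. With another functional on the same basis set, the calculation arrives at a barrier in electronic energy above the reactant at its lowest located minimum at PBE0-D3(BJ)/def2-SVP//B3LYP-D3(BJ)/def2-SVP in the gas phase that comes to 65.9 kcal/mol. A third functional, still on that basis set, yields a barrier in electronic energy above the reactant at its lowest located minimum at ωB97X-D/def2-SVP//B3LYP-D3(BJ)/def2-SVP in the gas phase that comes to 68.9 kcal/mol. The remaining level changes both functional and basis set, and it delivers a barrier in electronic energy above the reactant at its lowest located minimum at M06-2X/6-311+G(d,p)//B3LYP-D3(BJ)/def2-SVP in the gas phase that comes to 63.4 kcal/mol.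

Now the two sides of the step as separate molecules, taken in the same order of levels. Between `CC1(C)C(=O)O[C@H]1C1OCCO1` and its two products stands a reaction energy in electronic energy between the separate, relaxed molecules of the two sides at B3LYP-D3(BJ)/def2-SVP in the gas phase that comes to 40.3 kcal/mol. Next comes a reaction energy in electronic energy between the separate, relaxed molecules of the two sides at B3LYP/def2-SVP//B3LYP-D3(BJ)/def2-SVP in the gas phase that comes to 33.0 kcal/mol. The second functional brings a reaction energy in electronic energy between the separate, relaxed molecules of the two sides at PBE0-D3(BJ)/def2-SVP//B3LYP-D3(BJ)/def2-SVP in the gas phase that comes to 48.4 kcal/mol. The third functional brings a reaction energy in electronic energy between the separate, relaxed molecules of the two sides at ωB97X-D/def2-SVP//B3LYP-D3(BJ)/def2-SVP in the gas phase that comes to 46.1 kcal/mol. The change of basis set comes with a reaction energy in electronic energy between the separate, relaxed molecules of the two sides at M06-2X/6-311+G(d,p)//B3LYP-D3(BJ)/def2-SVP in the gas phase that comes to 39.8 kcal/mol.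

How far, then, does each level stand from the geometry's own for the barrier? The dispersion term comes up for the barrier here. At B3LYP-D3(BJ)/def2-SVP, in electronic energy, the D3(BJ) dispersion term moves the barrier, counted from the reactant at its lowest located minimum, by 0.1 kcal/mol, which counts as about the same. For the second functional on this basis set, going from B3LYP-D3(BJ)/def2-SVP to PBE0-D3(BJ)/def2-SVP//B3LYP-D3(BJ)/def2-SVP, in electronic energy in the gas phase, raises the barrier, counted from the reactant at its lowest located minimum, by 6.1 kcal/mol. With the third functional, going from B3LYP-D3(BJ)/def2-SVP to ωB97X-D/def2-SVP//B3LYP-D3(BJ)/def2-SVP, in electronic energy in the gas phase, raises the barrier, counted from the reactant at its lowest located minimum, by 9.0 kcal/mol. Finally, with functional and basis set both changed, going from B3LYP-D3(BJ)/def2-SVP to M06-2X/6-311+G(d,p)//B3LYP-D3(BJ)/def2-SVP, in electronic energy in the gas phase, raises the barrier, counted from the reactant at its lowest located minimum, by 3.6 kcal/mol.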